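`C[C:5]#[N+:7][CH-:6][C:3](Oc1ccccc1)=[C:4](C)[CH3:8]`

Take nothing on trust and start with the bonds: H8-C5 has to form and H8-C8 has to break, as drawn in `C[C:5]#[N+:7][CH-:6][C:3](Oc1ccccc1)=[C:4](C)[CH3:8]>>C/[CH:5]=[N:7]/[CH:6]=[C:3](/Oc1ccccc1)[C:4](C)=[CH2:8]`.

As drawn, from left to right, this step is a [1,6] shift of hydrogen from a methyl group, cis to the dipole on the far carbon of the vinyl group, to the nitrile carbon of a C-vinyl nitrile ylide, giving a 2-azatriene.

Read the drawing atom by atom. C8 is a methyl carbon on C4, and it carries three hydrogens, of which H8 is one. C4 holds a further methyl group and a double bond to C3. C3 bears the phenoxy group and is joined to C6, which has the formal negative charge. C6 is bonded to N7, which has the formal positive charge, and N7 is triple-bonded to C5, the carbon with the remaining methyl group. C5 has no hydrogen in the reactant and one in the product. Count the atoms of the chain: C8, C4, C3, C6, N7 and C5 make six, and H8 has to get from the one end of that chain to the other.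

The rest of the chain has to answer for this in the drawing of the product. C8-C4 rises to a double bond, C4-C3 drops to a single bond, C3-C6 rises to a double bond, and N7-C5 drops from a triple to a double bond. The product as drawn carries no formal charge on N7 or C6.

Heights have to come from the calculation. For the numbers that follow, unless the sentence names something else, read every energy as electronic energy at B3LYP-D3(BJ)/def2-SVP in the gas phase and every barrier as measured from the minimum at the reactant end of the path. Throughout, bond orders are Wiberg bond orders in the IAO basis.

Where does H8 stand between C8 and C5 at the opening of the stretch in which the bonds change? 2% into the stretch of the path in which the bonds change, the electronic energy at B3LYP-D3(BJ)/def2-SVP in the gas phase stands at 4.7 kcal/mol above the minimum at the reactant end of the path; H8-C5 is 2.10 Å long (bond order 0.05), H8-C8 is 1.12 Å long (0.90).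

Where does the transition state lie? The transition state comes at 58% of the stretch of the path in which the bonds change.

How high is it? The calculation finds a barrier that comes to 10.4 kcal/mol in electronic energy above the minimum at the reactant end of the path at B3LYP-D3(BJ)/def2-SVP in the gas phase. Beside it stands a barrier that comes to 13.6 kcal/mol in electronic energy above the minimum at the reactant end of the path at ωB97M-V/def2-TZVP//B3LYP-D3(BJ)/def2-SVP in the gas phase.

How far have the bond changes come at that point? Judged by how far the bond changes have come at the transition state, 41% on average (under 40% early, over 60% late), the transition state is central; the per cent of the stretch says where it lies on the way, which is another measure. The path runs in one stage.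

Further along, what do H8-C5 and H8-C8 look like? 74% into the stretch of the path in which the bonds change, the electronic energy at B3LYP-D3(BJ)/def2-SVP in the gas phase stands at 2.6 kcal/mol above the minimum at the reactant end of the path; H8-C5 is 1.16 Å long (bond order 0.74), H8-C8 is 1.64 Å long (0.18).

The point at 74% of that stretch is not the path's end: its energy stands 20.7 kcal/mol above the minimum at the product end of the path. The whole step carries a -18.1 kcal/mol reaction energy in electronic energy between the minima at the two ends of the path at B3LYP-D3(BJ)/def2-SVP in the gas phase.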